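The groups on and next to the reacting atoms can be read off the reaction as drawn, `C[Si](C)(C)Cc1ccc[n:6][c:8]1[N:2]=[N+:9]=[N-:4]>>C[Si](C)(C)Cc1ccc[n:6]2[c:8]1[n:2][n:9][n:4]2`. The step drawn here, read from left to right, is an azide-tetrazole ring closure. The molecule on the left is a pyridine whose ring nitrogen is N6. C8 is a ring carbon bonded to N6, and it carries the azide group through N2. The chain of the azide runs from C8 through N2 and N9 to N4, the terminal nitrogen. As drawn, N9 bears a formal positive charge and N4 a formal negative charge, and the molecule as a whole is neutral. N6 carries no substituent on the left: its two neighbours are C8 and a ring carbon that bears one hydrogen. The other ring neighbour of C8 is a carbon that carries the trimethylsilylmethyl group, a methylene linked to a silicon with three methyl groups. The three remaining ring carbons bear hydrogen alone. One molecule goes in and one comes out, with the same atoms on both sides of the arrow, and there is no second partner. Between the two structures one bond forms: N6-N4, which joins the terminal nitrogen of the azide to the ring nitrogen. No bond breaks. C8-N2, a single bond on the left, gains double-bond character, and N2-N9, a double bond on the left, loses double-bond character. N9-N4 stays in the skeleton as a link between two nitrogens. In the product, N6, C8, N2, N9 and N4 make up a five-membered ring, and this ring shares N6 and C8 with the six-membered ring of the pyridine. N6 is now bonded to three atoms: C8, N4 and its ring carbon neighbour. The product is drawn with no formal charges. The trimethylsilylmethyl group stands on the carbon beside C8 on both sides of the arrow, bonded through its methylene carbon. Energies are electronic, at B3LYP-D3(BJ)/def2-SVP in the gas phase, counted from the minimum at the reactant end of the path; how far a bond has come means the share made of its change in Wiberg bond order between the path's two ends. 18.7 kcal/mol is the barrier, -1.4 kcal/mol the reaction energy. The saddle point in numbers: N6-N4 2.02 Å (bond order 0.42). The forming bond has come 35% of its way at the saddle point; the 382 steps of its class computed alike show a median of 36%, eight of ten between 23% and 39%: this step lies inside that span. Of these steps the half with a reaction energy of +0.9 kcal/mol or under has its saddle points at a median of 25%, the other half at 38%: in this class the bonds have come less far at the saddle points of the steps with the lower reaction energies; this step is of the half with the lower reaction energies. Three classes computed alike, in the order of their median reaction energies, each with that median and with the median of how far the bonds have come at its saddle points: 166 steps of the kind a 1,3-dipolar cycloaddition of a nitrile ylide to an alkene: -61.9 kcal/mol, 23%; 434 steps of the kind a 1,3-dipolar cycloaddition of an azide to an alkene: -21.0 kcal/mol, 35%; this step's own class, 382 steps: +0.9 kcal/mol, 36%. A next step of this step's class has 13 points to allow for around the class's median: eight of ten or more of its steps keep within that; less far the lower that next step's reaction energy. At the more reliable ωB97M-V/def2-TZVP the median reaction energy for this step's class would be about -5 kcal/mol in place of +0.9 kcal/mol, so over half of the steps counted for it are downhill, not uphill. At ωB97M-V/def2-TZVP the median reaction energy for the 1,3-dipolar cycloaddition of a nitrile ylide to an alkene would be about -70 kcal/mol in place of -61.9 kcal/mol.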